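Start with what sits at the reacting atoms of this reaction: `Clc1ccccc1[C@@H:4]1[CH:2]=[CH:10][CH2:7][CH:9]=[CH:5]1>>Clc1ccccc1-[c:4]1[cH:2][cH:10][cH:7][cH:9][cH:5]1.[H][H]`. As drawn, from left to right, this step is a loss of dihydrogen from a cyclohexa-1,4-diene to an arene. What do you see on the ring? C4 carries one hydrogen, H4, and a chlorophenyl group, with the chlorine on the aryl carbon next to the one bonded to C4. The ring neighbours of C4 are C2 and C5, and each of those is a doubly bonded carbon with one hydrogen of its own. Now go across the six-membered ring to C7. Which groups does it bear? Only hydrogens: C7 is a methylene carbon with two of them, H7 and one that stays in place, and its neighbours are C10 and C9. Read round the ring and you pass C4, C2, C10, C7, C9 and C5, with C2-C10 and C9-C5 drawn as the double bonds.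

Which bonds break? H4-C4 breaks, and C7-H7 breaks. Which bond forms? H4-H7 is the new bond, and it joins the two departing hydrogens into a dihydrogen molecule. And what happens inside the ring? The six ring atoms stay bonded to each other. C4-C2, C4-C5, C10-C7 and C7-C9, drawn single in the reactant, gain double-bond character, and C2-C10 and C9-C5, drawn double, become bonds of a new benzene ring. In that product, C4 bears the chlorophenyl group and no hydrogen, and C7 bears one hydrogen. On geometries from B3LYP-D3(BJ)/def2-SVP throughout: electronic energies in the gas phase, with barriers from the reactant at its lowest located minimum. -0.4 kcal/mol: by so much this step's barrier moves from M06-2X/def2-TZVP, 49.8 kcal/mol, to ωB97M-V/def2-TZVP, 49.4 kcal/mol. Its class, 73 steps computed alike, has a median of -0.7 kcal/mol for that change, with eight of ten from -0.9 kcal/mol to -0.4 kcal/mol: this step lies at the upper edge of that span. In eight of ten or more of these steps the class's median, added to the barrier at M06-2X/def2-TZVP, gave the barrier at ωB97M-V/def2-TZVP to within 0.3 kcal/mol: on a next step of the class computed alike allow for that much. On this step itself 49.8 kcal/mol with the median added gives 49.1 kcal/mol, 0.3 kcal/mol from the 49.4 kcal/mol at ωB97M-V/def2-TZVP: within that allowance; with nothing added the two barriers lie 0.4 kcal/mol apart; this step is itself among the 73 steps counted.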